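A: On seeing `C[c:8]1[cH:9]o[c:3](N)[c:1]1C` and `C[C:8]1=[C:1](C)[C@:3]2(N)O[C@H:9]12`, the forecaster thought of a valence isomerization. It reasoned that C3 and C9 would have to be pushed toward each other across the ring.

B: Let us read the drawing. C3 carries the amino group, C9 carries a hydrogen, and both are joined to the ring oxygen. C1 and C8 each carry a methyl group.

A: Yes. C3-C9 forms, and nothing breaks. C3, C9 and the oxygen then make a three-membered ring, which shares its new edge with a four-membered ring of C3, C1, C8 and C9.

B: How did the forecaster get from there to a barrier?

A: The forecaster reasoned that the step should cost the delocalization of the five-membered ring and should build two small rings. It expected the product to lie high above the reactant. The forecaster concluded that the transition state would be late and would stand close to the bicyclic product. The barrier, it reasoned, should be the reaction energy plus what the reverse ring opening would need.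

B: And the substituents?

A: The forecaster thought that the amino group would ease the departure from the delocalized ring and would steady a positive polarization growing on C3. It expected the methyl groups to help the localized double bond somewhat. The barrier should therefore come out below that of the unsubstituted ring. For the new bond, the forecaster reasoned that a late transition state would show C3 and C9 already drawn close.

B: Then the geometry. Where do the two carbons stand at the saddle point?

A: The calculation gives a C3-C9 distance of 1.86 Å at the transition state, against a C3-C9 distance of 1.47 Å at the product end of the path.

B: How far along is the bonding itself?

A: A convention is needed here: bond orders are Wiberg bond orders in the IAO basis and charges are IAO charges, at B3LYP-D3(BJ)/def2-SVP. The calculation gives C3-C9 with a bond order of 0.45 at the transition state, and C3-C9 has covered 42% of the way to its product bond order. Around the four-membered ring it gives C3-C1 with a bond order of 0.94, C1-C8 with a bond order of 1.70 and C8-C9 with a bond order of 1.04.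

B: Is there a sequence among these changes?

A: According to the calculation, along the path the bonds change in one stage.

B: What of the polarization on C3?

A: The calculation gives C3 with a charge of 0.27 e at the reactant end of the path and C3 with a charge of 0.42 e at the transition state. Its partner is C9 with a charge of -0.04 e at the reactant end of the path and C9 with a charge of -0.25 e at the transition state.

B: Now the energies. How are they counted?

A: For all of them, barriers are counted from the minimum at the reactant end of the path; unless something else is named they are given in electronic energy, in the gas phase, at ωB97M-V/def2-TZVP//B3LYP-D3(BJ)/def2-SVP. The calculation gives a reaction energy of 60.9 kcal/mol in electronic energy between the minima at the two ends of the path at ωB97M-V/def2-TZVP//B3LYP-D3(BJ)/def2-SVP in the gas phase.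

B: And the height of the saddle point?

A: The calculation gives a barrier of 85.2 kcal/mol in electronic energy above the minimum at the reactant end of the path at ωB97M-V/def2-TZVP//B3LYP-D3(BJ)/def2-SVP in the gas phase.

B: Then the verdicts, one guess at a time. The new bond?

A: On the distance, the blind forecast of 1.95 Å for C3-C9 at the transition state came out 0.09 Å too long, which counts as a hit.

B: The place of the transition state on the path?

A: There, the blind forecast that the transition state would be late does not hold: this is a central transition state.

B: And the barrier?

A: On the height, the blind forecast of 62.0 kcal/mol for the barrier in electronic energy above the minimum at the reactant end of the path at ωB97M-V/def2-TZVP//B3LYP-D3(BJ)/def2-SVP in the gas phase came out 23.2 kcal/mol too low.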